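`CO[C:1](=[CH2:3])[O:5][CH2:2]/[CH:8]=[CH:4]/F`

Six atoms carry all the change: C3, C1, O5, C2, C8 and C4, and at the saddle point they make a ring of six atoms in a boat shape. The starting material is `CO[C:1](=[CH2:3])[O:5][CH2:2]/[CH:8]=[CH:4]/F`, the product `CO[C:1]([CH2:3][C@@H:4](F)[CH:8]=[CH2:2])=[O:5]`. Reading the chain in the reactant: the methylene C3 is doubly bonded to C1, C1 also bears a methoxy group and O5, O5 is tied to the methylene C2, C2 to C8, and C8 is doubly bonded to C4, which holds the fluorine.

Bond by bond. C3-C4 forms. O5-C2 breaks. C1-O5 rises to a double bond, giving the ester carbonyl. C2-C8 rises to a double bond, giving the vinyl end. C3-C1 drops to a single bond, and C8-C4 drops to a single bond. C4 ends up with four different neighbours, so a stereocentre appears there. One bond forms, one breaks, all in the same step.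

Note to self on how the energies were obtained: the saddle point and the minima on both sides were optimised at B3LYP-D3(BJ)/def2-SVP in the gas phase; every other level is a single point on those geometries. Convention for these notes: unless something else is named, an energy here is an electronic energy at B3LYP-D3(BJ)/def2-SVP in the gas phase, and a barrier is counted from the reactant at its lowest located minimum.

Questions to keep in view. How far does the barrier of this one step differ once another level is put on the same set of geometries? Which way does each shift go? Does the reaction energy differ as well?

Shifts come ahead of the absolute values. Starting with the small basis set, set against B3LYP-D3(BJ)/def2-SVP, M06-2X/6-31G(d)//B3LYP-D3(BJ)/def2-SVP raises the barrier, counted from the reactant at its lowest located minimum, by 6.1 kcal/mol, both in electronic energy in the gas phase. Same family of names with the triple-zeta basis set: set against B3LYP-D3(BJ)/def2-SVP, M06-2X/def2-TZVP//B3LYP-D3(BJ)/def2-SVP raises the barrier, counted from the reactant at its lowest located minimum, by 6.4 kcal/mol, both in electronic energy in the gas phase. Third in my order, set against B3LYP-D3(BJ)/def2-SVP, PBE0-D3(BJ)/def2-TZVP//B3LYP-D3(BJ)/def2-SVP raises the barrier, counted from the reactant at its lowest located minimum, by 1.6 kcal/mol, both in electronic energy in the gas phase. And to finish the list, set against B3LYP-D3(BJ)/def2-SVP, ωB97X-D/def2-TZVP//B3LYP-D3(BJ)/def2-SVP raises the barrier, counted from the reactant at its lowest located minimum, by 5.0 kcal/mol, both in electronic energy in the gas phase.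

Now the barriers themselves, same order: on the geometries optimised at B3LYP-D3(BJ)/def2-SVP, the saddle point's and those of the minima on both sides, the barrier in electronic energy above the reactant at its lowest located minimum in the gas phase comes to 22.1 kcal/mol at B3LYP-D3(BJ)/def2-SVP, 28.2 kcal/mol at M06-2X/6-31G(d), 28.5 kcal/mol at M06-2X/def2-TZVP, 23.7 kcal/mol at PBE0-D3(BJ)/def2-TZVP and 27.2 kcal/mol at ωB97X-D/def2-TZVP.

Reaction energies, kept apart from the barriers. At the geometry's own level the calculation finds a reaction energy in electronic energy between the separate, relaxed molecules of the two sides at B3LYP-D3(BJ)/def2-SVP in the gas phase that comes to -36.0 kcal/mol. The single points then return a reaction energy in electronic energy between the separate, relaxed molecules of the two sides at M06-2X/6-31G(d)//B3LYP-D3(BJ)/def2-SVP in the gas phase that comes to -36.3 kcal/mol. Next stands a reaction energy in electronic energy between the separate, relaxed molecules of the two sides at M06-2X/def2-TZVP//B3LYP-D3(BJ)/def2-SVP in the gas phase that comes to -34.8 kcal/mol. After that I have a reaction energy in electronic energy between the separate, relaxed molecules of the two sides at PBE0-D3(BJ)/def2-TZVP//B3LYP-D3(BJ)/def2-SVP in the gas phase that comes to -36.5 kcal/mol. The remaining entry is a reaction energy in electronic energy between the separate, relaxed molecules of the two sides at ωB97X-D/def2-TZVP//B3LYP-D3(BJ)/def2-SVP in the gas phase that comes to -37.1 kcal/mol.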